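Two new bonds have to be made in `C/[CH:3]=[N+:9](/C)[O-:8].C[C:1](C)=[CH:6]OC(F)(F)F>>C[C@@H:3]1[N:9](C)[O:8][C@@H:6](OC(F)(F)F)[C:1]1(C)C`: C3-C1 and O8-C6. Nothing is cut outright, but C3-N9 drops to a single bond, and C1-C6 drops to a single bond as well.

As drawn, from left to right, this step is a 1,3-dipolar cycloaddition of a nitrone to an alkene.

On the left, C3 carries a methyl group and a hydrogen and is double-bonded to N9, which holds the positive charge, a second methyl group and O8 with the negative charge. The partner has C1 with two methyl groups, double-bonded to C6, which carries a hydrogen and the trifluoromethoxy group. On the right, C3, N9, O8, C6 and C1 make up a five-membered ring.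

For a synthetic chemist, the practical thing is the height of the pass between those two sides. The saddle point on that path and the minima on both sides were optimised at B3LYP-D3(BJ)/def2-SVP. At the saddle point the reacting atoms form a ring of five atoms, and the arrangement is endo. The energies at PBE0-D3(BJ)/def2-SVP and ωB97M-V/def2-TZVP are single points on those same geometries. How high is the barrier? And how far does that number depend on the level a paper happens to use?

What follows is electronic energy at B3LYP-D3(BJ)/def2-SVP in the gas phase, with each barrier counted from the separated molecules, wherever nothing else is named.

Take the single point that keeps the basis set of the geometry's own level. Going from B3LYP-D3(BJ)/def2-SVP to PBE0-D3(BJ)/def2-SVP//B3LYP-D3(BJ)/def2-SVP, in electronic energy in the gas phase, moves the barrier, counted from the separated molecules, by 0.4 kcal/mol: the two values count as about the same. Now the single point with a different functional and a different basis set. Going from B3LYP-D3(BJ)/def2-SVP to ωB97M-V/def2-TZVP//B3LYP-D3(BJ)/def2-SVP, in electronic energy in the gas phase, raises the barrier, counted from the separated molecules, by 7.2 kcal/mol.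

With both shifts in hand, the barriers themselves can be read in the same order of levels. On the geometries optimised at B3LYP-D3(BJ)/def2-SVP, the saddle point's and those of the minima on both sides, the barrier in electronic energy above the separated molecules in the gas phase comes to 14.3 kcal/mol at B3LYP-D3(BJ)/def2-SVP, 13.9 kcal/mol at PBE0-D3(BJ)/def2-SVP and 21.5 kcal/mol at ωB97M-V/def2-TZVP.

The other number a chemist wants is how far the ring product lies from the starting materials. The step comes out with a -33.4 kcal/mol reaction energy at B3LYP-D3(BJ)/def2-SVP in the gas phase, in electronic energy, between the separate, relaxed molecules of the two sides. The next single point gives a -39.9 kcal/mol reaction energy at PBE0-D3(BJ)/def2-SVP//B3LYP-D3(BJ)/def2-SVP in the gas phase, in electronic energy, between the separate, relaxed molecules of the two sides. The remaining single point gives a -37.5 kcal/mol reaction energy at ωB97M-V/def2-TZVP//B3LYP-D3(BJ)/def2-SVP in the gas phase, in electronic energy, between the separate, relaxed molecules of the two sides.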